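Question: in `N#Cc1cccc(/[CH:4]=[CH:8]\[CH2:5][SiH3:2])c1>>N#Cc1cccc([C@H:4]([CH:8]=[CH2:5])[SiH3:2])c1`, what has to happen at Si2-C4 and Si2-C5, what sits at the reacting atoms, and how high is the barrier?

As drawn, from left to right, this step is a 1,3-silyl shift of an allylsilane.

The bond to be made is Si2-C4, and the bond to be broken is Si2-C5. The reactant is a benzene ring with two substituents set meta to each other: a cyano group and a chain of three carbons that ends in a silicon atom. The chain begins at C4, which is joined to a ring carbon and bears one hydrogen. C4 is double-bonded to C8, which bears one hydrogen and is joined to C5. As drawn, the benzene ring and C5 stand cis across the C8-C4 double bond. C5 is a methylene carbon with two hydrogens, and its remaining bond goes to Si2. Si2 carries three hydrogens and has C5 as its only carbon neighbour.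

Four atoms take part in the change: Si2, C5, C8 and C4. Si2-C5 breaks and Si2-C4 forms in the same step, so the silicon passes from one end of the three-carbon unit to the other. C5-C8 rises to a double bond, and C8-C4 drops to a single bond. The three hydrogens on Si2, the benzene ring and the cyano group appear unchanged on both sides of the arrow.

The product has a new terminal double bond, with C5 as its methylene end. C4 now bears the benzene ring, one hydrogen, Si2 and C8, and it is drawn as a stereocentre of one configuration.

Both barriers count from the reactant at its lowest located minimum, at B3LYP-D3(BJ)/def2-SVP in the gas phase, with geometries and harmonic frequencies of that level; in this class one molecule passes through the saddle point. Vibrations keep half a quantum each even at absolute zero: the zero-point energy; its change on the way to the saddle point goes into the barrier. This reaction's barrier: 48.1 kcal/mol in electronic energy, 47.0 kcal/mol with zero-point energy; the correction is -1.1 kcal/mol. Over 145 counted reactions of the class: a median of -1.1 kcal/mol, -1.3 kcal/mol to -0.9 kcal/mol for four in five. For a further reaction of the class: its electronic barrier less 1.1 kcal/mol, margin 0.2 kcal/mol: enough in at least four of five counted reactions. 48.1 kcal/mol less 1.1 kcal/mol leaves 47.0 kcal/mol; computed: 47.0 kcal/mol; the gap, 0.0 kcal/mol, lies inside the margin.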